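How far can the median of a class stand in for one of its members? Let us take one case to the whiteboard and go through it slowly.

We draw the reactant, `C[CH2:9][C:2](O)(C[C:7](O)=[O:1])[NH2:4]`, and beside it the product, `[H]/[N:4]=[C:2](\O)C[C:7](O)([OH:1])[CH2:9]C`. In the reactant, C2 carries four things: an ethyl group through C9, a hydroxyl group, the amino nitrogen N4, and a methylene link that leads to the acid carbon C7. In the product the ethyl group sits on C7. We read the changes off the two drawings. C2-C9 breaks and C9-C7 forms, so the ethyl group migrates across the methylene link. N4-H4 breaks and O1-H4 forms, so the hydrogen passes from the nitrogen to the acid oxygen. C2-N4 rises to a double bond, and C7-O1 drops to a single bond. The reacting atoms form a ring of six atoms at the transition state.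

Two bonds break and two bonds form in the same step. How high is the climb? We need a convention to speak of energies: barriers are counted from the minimum at the reactant end of the path; unless something else is named they are given in electronic energy, in the gas phase, at ωB97M-V/def2-TZVP//B3LYP-D3(BJ)/def2-SVP. For this migration the calculation finds a 78.7 kcal/mol barrier in electronic energy above the minimum at the reactant end of the path at ωB97M-V/def2-TZVP//B3LYP-D3(BJ)/def2-SVP in the gas phase. The two ends of the path are separated by a reaction energy of 14.0 kcal/mol in electronic energy between the minima at the two ends of the path at ωB97M-V/def2-TZVP//B3LYP-D3(BJ)/def2-SVP in the gas phase.

Now we step back and ask what we had in hand without that calculation. What makes this reaction one of a class, and over which reactions do we count?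

The class is defined by the bonds that form, break and change their bond order (C9-C7 and O1-H4 form, C2-C9 and N4-H4 break, and C2-N4 and C7-O1 change their bond order), by one reactant molecule and by the RGD1 data set, computed anew at B3LYP-D3(BJ)/def2-SVP; nothing else is shared by rule. The numbers of the class are counted over 47 of the reactions of this class from the RGD1 data set that we have computed anew, each with a path of our own that joins its two ends.

At the middle of that set stands a median barrier of the class of 69.4 kcal/mol in electronic energy above the minimum at the reactant end of the path. The spread around it is marked at one side by a 10th-percentile barrier of the class of 50.7 kcal/mol. At the other side we find a 90th-percentile barrier of the class of 89.9 kcal/mol.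

How does the card do for our case? Here the class card's estimate of 69.3 kcal/mol for the barrier in electronic energy above the minimum at the reactant end of the path at ωB97M-V/def2-TZVP//B3LYP-D3(BJ)/def2-SVP in the gas phase, made without this reaction, came out 9.4 kcal/mol too low. As a yardstick for the card itself we have a mean absolute error of 12.1 kcal/mol for the card's own estimate of the barrier in electronic energy (the median of the other members), each member left out in turn.

The lengths come next. For the carbon that migrates, the set shows a median C9-C7 length of 1.97 Å at the transition states of the class and a 10th-percentile C2-C9 length of 2.14 Å. For the hydrogen it shows a 10th-percentile O1-H4 length of 1.07 Å. Our own saddle point has C9-C7 at 2.14 Å and O1-H4 at 1.64 Å and C2-C9 at 2.44 Å and N4-H4 at 1.07 Å at the transition state. Bond by bond, for the new carbon-carbon bond, the class card's estimate of 1.97 Å for C9-C7 at the transition state, made without this reaction, came out 0.17 Å too short. For the old one, the class card's estimate of 2.38 Å for C2-C9 at the transition state, made without this reaction, came out 0.06 Å too short. On the oxygen side of the hydrogen, the class card's estimate of 1.57 Å for O1-H4 at the transition state, made without this reaction, came out 0.07 Å too short, and on the nitrogen side, the class card's estimate of 1.08 Å for N4-H4 at the transition state, made without this reaction, came out 0.01 Å too long.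

Which of the four changes has come furthest at that point? To speak of progress we note that the bond orders are of Wiberg's kind, in the IAO basis, at B3LYP-D3(BJ)/def2-SVP. Between the two carbon-carbon bonds, C2-C9 is further along than C9-C7 at the transition state. Between carbon and hydrogen, C9-C7 is further along than O1-H4 at the transition state, and N4-H4 and O1-H4 are about equally far along at the transition state. As for the place of the saddle point on the path, the transition state is early.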